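Notes to self on this step, starting at the reactant end. Two separate molecules stand there, `c1csc([C:1]#[N+:8][O-:6])c1` and `CC(C)[C:3]#[CH:5]`, and the step as drawn is `c1csc([C:1]#[N+:8][O-:6])c1.CC(C)[C:3]#[CH:5]>>CC(C)[c:3]1[o:6][n:8][c:1](-c2cccs2)[cH:5]1`.

The step drawn here, read from left to right, is a 1,3-dipolar cycloaddition of a nitrile oxide to an alkyne.

Reading the first partner: C1 bears the thiophene ring and has a triple bond to N8. N8 carries the formal plus charge and is bonded to O6, which carries the formal minus charge. Reading the second partner: C3 bears the isopropyl group, C5 bears the terminal hydrogen, and the two carbons share a triple bond. At this end the partners have no bond to each other.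

Two bonds form, C1-C5 and O6-C3. The labels fix the pairing: C1 goes to C5 and O6 goes to C3. That places the isopropyl group on the carbon bonded to the ring oxygen. O6 stays bonded to N8, N8 to C1 and C5 to C3, so the new ring closes through all of these atoms. The product `CC(C)[c:3]1[cH:5][c:1](-c2cccs2)[n:8][o:6]1` has a five-membered ring. The thiophene ring stands on C1 there, and C5 keeps its hydrogen.

What I want from the path: where the transition state lies, how high it stands, and in what sequence the new bonds change.

Unless something else is named, an energy here is an electronic energy at B3LYP-D3(BJ)/def2-SVP in the gas phase and a barrier is counted from the complex of the two partners. Also, bond orders are Wiberg bond orders in the IAO basis and charges are IAO charges.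

Look at the pairs C1 and C5, O6 and C3: in the calculation, once 2% of the stretch of the path in which the bonds change lies behind, the electronic energy at B3LYP-D3(BJ)/def2-SVP in the gas phase has come to 11.6 kcal/mol above the complex of the two partners; C1-C5 measures 2.48 Å (bond order 0.07), O6-C3 measures 2.58 Å (0.06).

Where does the transition state lie? The transition state is reached at 22% of the stretch of the path in which the bonds change. The calculation places this saddle point at a 15.7 kcal/mol barrier above the complex of the two partners, in electronic energy at B3LYP-D3(BJ)/def2-SVP in the gas phase. Beside that stands a 17.9 kcal/mol barrier above the complex of the two partners, in electronic energy at ωB97M-V/def2-TZVP//B3LYP-D3(BJ)/def2-SVP in the gas phase.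

How far have the bond changes come at that saddle point? Judged by how far the bond changes have come at the transition state, 18% on average (under 40% early, over 60% late), the transition state is early; the per cent of the stretch says where it lies on the way, which is another measure.

Do the two new bonds change together or one after the other? Along the path C1-C5 changes before O6-C3. In numbers, C1-C5 has made half of its change by 41% of the stretch of the path in which the bonds change, and O6-C3 has made half of its change by 57% of that stretch. As for the shape of the whole profile, the path runs in one stage.

Back to C1 and C5, O6 and C3: here, once 96% of the stretch of the path in which the bonds change lies behind, the electronic energy at B3LYP-D3(BJ)/def2-SVP in the gas phase has come to 57.5 kcal/mol below the complex of the two partners; C1-C5 measures 1.48 Å (bond order 1.16), O6-C3 measures 1.50 Å (1.01).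

At 96% of that stretch the path is not yet at its end: the energy there lies 18.5 kcal/mol above the minimum at the product end of the path. For the whole step the calculation gives a reaction energy that comes to -76.0 kcal/mol between the minima at the two ends of the path, in electronic energy at B3LYP-D3(BJ)/def2-SVP in the gas phase.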